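`N#Cc1ccc([C:3]#[N+:4][CH2-:1])cc1.Fc1cc(F)cc([C:6]#[N:2])c1`

Both reactions start from the same nitrile, `[N:2]#[C:6]c1cc(F)cc(F)c1`, and in both the other partner brings the same reactive end: a methylene carbon, C1, with a negative formal charge, on a positive nitrogen, N4, that is triply bonded to C3. The nitrile carbon is C6 and the nitrile nitrogen is N2. Here is one reaction as drawn: `N#Cc1ccc([C:3]#[N+:4][CH2-:1])cc1.Fc1cc(F)cc([C:6]#[N:2])c1>>N#Cc1ccc([C:3]2=[N:4][CH2:1][N:2]=[C:6]2c2cc(F)cc(F)c2)cc1`. Here is the other: `FC(F)[C:3]#[N+:4][CH2-:1].Fc1cc(F)cc([C:6]#[N:2])c1>>Fc1cc(F)cc([C:6]2=[N:2][CH2:1][N:4]=[C:3]2C(F)F)c1`. Two bonds form in each, C3-C6 and C1-N2. Each product carries a five-membered ring. C6-N2 is drawn double in the product, where the nitrile has it triple, and C3-N4 likewise goes from triple to double.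

One thing is different: the group on C3, which is 4-cyanophenyl in one reaction and difluoromethyl in the other. The swap sits directly on an atom that gains a bond. A practical chemist has a few questions here. What does the swap do to the barrier? Does it pull one of the two new bonds out in front of the other? Does it touch the carbon that carries the group, the methylene end, or both? Where does each reaction finish?

For the energies, the level is ωB97M-V/def2-TZVP//B3LYP-D3(BJ)/def2-SVP in the gas phase, the energies are given in electronic energy and a barrier is counted from the complex of the two partners, unless something else is named. In the calculation, going from the 4-cyanophenyl member to the difluoromethyl member lowers the barrier in electronic energy above the complex of the two partners at ωB97M-V/def2-TZVP//B3LYP-D3(BJ)/def2-SVP in the gas phase by 2.3 kcal/mol, from 14.8 kcal/mol to 12.5 kcal/mol.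

Now the transition state of each reaction. By bond order is meant the Wiberg bond order in the IAO basis, by charge the IAO charge, at B3LYP-D3(BJ)/def2-SVP. The group sits on C3, and the bond to ask about next is C3-C6, with C1-N2 then beside it. Taking the two new bonds as a pair, C3-C6 and C1-N2 are about equally far along at the transition state of the 4-cyanophenyl member, and C3-C6 and C1-N2 are about equally far along at the transition state of the difluoromethyl member. For the position along the path, the transition state is early in both members. Set side by side, the two members are about the same in the share of its change in bond order that C3-C6 has made, the share of its change in bond order that C1-N2 has made, the charge on C6 and the charge on N2, all at the transition state.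

Two atoms of the partner that carries the swapped group remain. At the carbon bearing the group, the charge on C3 at the transition state of the 4-cyanophenyl member, 0.02 e, is more positive than that at the transition state of the difluoromethyl member, -0.05 e. At the methylene end of that partner, the charge on C1 at the transition state of the difluoromethyl member, -0.11 e, is more positive than that at the transition state of the 4-cyanophenyl member, -0.14 e.

As for where the two reactions finish, the reaction energy in electronic energy between the minima at the two ends of the path at ωB97M-V/def2-TZVP//B3LYP-D3(BJ)/def2-SVP in the gas phase for the 4-cyanophenyl member, -56.8 kcal/mol, is higher than that for the difluoromethyl member, -60.9 kcal/mol.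

The method that supplied the geometries gives a barrier of its own for each reaction. The calculation shows a barrier of 14.4 kcal/mol in electronic energy above the complex of the two partners at B3LYP-D3(BJ)/def2-SVP in the gas phase for the 4-cyanophenyl member. Beside it stands a barrier of 11.6 kcal/mol in electronic energy above the complex of the two partners at B3LYP-D3(BJ)/def2-SVP in the gas phase for the difluoromethyl member.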